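Of the new bonds in this step, which one has come further by the time the transition state is reached?

The step as drawn is `CCC/[CH:3]=[N+:6]1/CCC(=O)[N-:8]1.C[N:7]=[CH2:9]>>CCC[C@H:3]1[N:6]2CCC(=O)[N:8]2[N:7](C)[CH2:9]1`. In this drawing, partner A is `CCC/[CH:3]=[N+:6]1/CCC(=O)[N-:8]1`, which bears C3, N6 and N8, and partner B is `[CH2:9]=[N:7]C`, which bears N7 and C9. As drawn, from left to right, this step is a 1,3-dipolar cycloaddition of an azomethine imine to an imine. This way round is one of two ways in which these two partners could add; calculation alone does not settle which way such partners take in an experiment.

Start with what the structures show. Partner A is a five-membered ring with N6 and N8 bonded to each other. N6 carries the formal plus charge and a double bond out to C3, and C3 bears a propyl chain. N8 carries the formal minus charge and is joined to the ring carbonyl. In partner B, N7 bears a methyl group and is double-bonded to C9, a methylene end. Two bonds form, C3-C9 and N8-N7. C3-N6 drops to a single bond, and so does C9-N7. A second five-membered ring closes through C3, N6, N8, N7 and C9, so the product holds a chain of three nitrogens, N6, N8 and N7.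

That leaves plain questions. Do C3-C9 and N8-N7 come in at the same pace, or does one run ahead? Which partner gives up charge on the way? How high is the climb, and where does the step end?

Take the geometry. The transition state is exo, and its optimised structure has C3-C9 at 1.95 Å and N8-N7 at 2.26 Å at the transition state. In the finished ring the calculation has C3-C9 measuring 1.56 Å at the product end of the path and N8-N7 measuring 1.38 Å.

Distances alone leave the pace open, so bond orders come next. Charges are IAO charges and bond orders are Wiberg bond orders in the IAO basis, at B3LYP-D3(BJ)/def2-SVP. Here the bond order of C3-C9 at the transition state, 0.53, is larger than that of N8-N7, 0.28, and at the transition state, C3-C9 is further along than N8-N7. Counted as a share of the way, C3-C9 has covered 55% of the way to its product bond order at the transition state, and N8-N7 has covered 28% of the way to its product bond order. The two forming bonds have made 41% of their change in bond order on average, and the saddle point is central. The two drawn double bonds stand at a C3-N6 bond order of 1.23 at the transition state and a C9-N7 bond order of 1.46. The saddle point has a single imaginary frequency of 483i cm-1, and C3-C9 makes up 83% of the stretching of the two forming bonds in the imaginary mode.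

Now the charge. Partner A has given up 0.11 e of charge at the transition state, and partner B has taken up 0.11 e of charge at the transition state. At the nitrogen of partner A that has to bond, the calculation has N8 with a charge of -0.36 e at the reactant end of the path and N8 with a charge of -0.26 e at the transition state.

What does the climb cost? For the energies, unless the sentence names something else, read every energy as electronic energy at PBE0-D3(BJ)/def2-TZVP on geometries from B3LYP-D3(BJ)/def2-SVP in the gas phase and every barrier as measured from the complex of the two partners. The calculation gives a barrier of 21.7 kcal/mol at PBE0-D3(BJ)/def2-TZVP//B3LYP-D3(BJ)/def2-SVP in the gas phase, in electronic energy, above the complex of the two partners. And the end of the step? Computed, it comes out at a reaction energy of -8.3 kcal/mol at PBE0-D3(BJ)/def2-TZVP//B3LYP-D3(BJ)/def2-SVP in the gas phase, in electronic energy, between the minima at the two ends of the path.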